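At the reactant end of the path two molecules lie side by side with every bond still as drawn: `C[C:2](c1ccccc1)=[N+:1]=[N-:7]` and `N#C[C:4]#[CH:6]`. In the diazo compound, C2 carries a methyl group and a phenyl ring and is joined to N1, which bears the formal positive charge; N7, at the end of the chain, bears the formal negative charge. In the alkyne, C4 carries the cyano group and C6 carries a hydrogen.

What has to happen to reach `C[C@@:2]1(c2ccccc2)[N:1]=[N:7][C:4](C#N)=[CH:6]1`? Two bonds form: C2-C6 is a new bond between carbon atoms, and N7-C4 is a new bond between nitrogen and carbon. The product then holds a ring of five atoms, made of C2, N1, N7, C4 and C6. Within that ring, C2-N1 drops to a single bond, and the triple bond C6-C4 is drawn as a double bond in the product.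

Three questions are open. Do the two new bonds change side by side or in sequence? Where on the path does the transition state lie, and how high is the barrier? And where do the atoms stand in the middle and at the end of the stretch?

The sequence needs a yardstick for how far a bond has come, and here charges are IAO charges and bond orders are Wiberg bond orders in the IAO basis. By that yardstick, along the path C2-C6 changes before N7-C4.

Next comes the position of the transition state. In the calculation, the transition state lies at 31% of the stretch of the path in which the bonds change.

Its height needs a convention before any value is named: barriers are counted from the complex of the two partners; unless something else is named they are given in electronic energy, in the gas phase, at B3LYP-D3(BJ)/def2-SVP. For the path itself the result is a 12.1 kcal/mol barrier in electronic energy above the complex of the two partners at B3LYP-D3(BJ)/def2-SVP in the gas phase. On the same geometries, the second method yields a 13.6 kcal/mol barrier in electronic energy above the complex of the two partners at ωB97M-V/def2-TZVP//B3LYP-D3(BJ)/def2-SVP in the gas phase.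

Now the middle of the stretch. What to look at there is the pair of contacts that close the ring, one at the carbon end of the diazo compound and one at its nitrogen end, each with its length and its bond order, and the energy that goes with them. The computed path shows that 50% into the stretch of the path in which the bonds change, the electronic energy at B3LYP-D3(BJ)/def2-SVP in the gas phase stands at 5.2 kcal/mol above the complex of the two partners; C2-C6 is 1.87 Å long (bond order 0.67), N7-C4 is 2.26 Å long (0.40).

What remains is the product end. The same two contacts are the thing to watch again, now as ring bonds of the molecule drawn above, and the energy tells where the ring stands relative to the starting complex. The calculation finds that 99% into that stretch the energy stands at -35.0 kcal/mol; C2-C6 is 1.53 Å long (bond order 0.98), N7-C4 is 1.57 Å long (0.94).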